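`CC(C)[C:5]#[N+:7][O-:1].C/[CH:6]=[CH:4]/C(F)(F)F>>CC(C)[C:5]1=[N:7][O:1][C@H:6](C)[C@H:4]1C(F)(F)F`

`CC(C)[C:5]#[N+:7][O-:1].C/[CH:6]=[CH:4]/C=O>>CC(C)[C:5]1=[N:7][O:1][C@@H:6](C)[C@@H:4]1C=O`

Each of the two reactions drawn here, read from left to right, is a 1,3-dipolar cycloaddition of a nitrile oxide to an alkene.

The trifluoromethyl member and the formyl member start from the same nitrile oxide, in which C5 carries an isopropyl group and a triple bond to N7, and N7 carries O1, with a formal positive charge on N7 and a formal negative charge on O1. The alkene in each member has the double bond C4-C6, with a methyl group on C6 and the two substituents trans. In both members two new bonds form, C5-C4 and O1-C6, so the two ends of the nitrile oxide are joined to the two alkene carbons. C4-C6 drops to a single bond, and C5-N7, drawn triple in the reactant, is drawn double in the product. The one group that differs stands on C4, an atom that gains a bond: a trifluoromethyl group in the trifluoromethyl member, a formyl group in the formyl member. Each product is an isoxazoline, a five-membered ring of C5, N7, O1, C6 and C4, which keeps the isopropyl group on C5, the methyl group on C6 and the varied group on C4. C4 and C6 are stereocentres in both products.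

At 1.0 kcal/mol or less a gap counts as too close to call; the two barriers have one kind of zero: the separated molecules; the geometries come from the gas phase for both media; the kind of energy and the level stay the same throughout: electronic energy, at B3LYP-D3(BJ)/def2-SVP.

The barriers in the gas phase are 6.1 kcal/mol for the trifluoromethyl member and 4.6 kcal/mol for the formyl member; the formyl member's is the lower by 1.5 kcal/mol.

In a conductor-like polarizable continuum model of toluene the barrier is 7.6 kcal/mol for the trifluoromethyl member and 6.3 kcal/mol for the formyl member: the two lie 1.3 kcal/mol apart, and the formyl member has the lower barrier.

Set against the gas phase, the conductor-like model of toluene moves the trifluoromethyl member's barrier by +1.5 kcal/mol and the formyl member's by +1.7 kcal/mol; the formyl member's barrier less the trifluoromethyl member's makes a gap of -1.5 kcal/mol before the change and of -1.3 kcal/mol after, a move of 0.2 kcal/mol.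

Over 781 counted pairs, made of 884 reactions of this class, the median size of a barrier's move is 0.9 kcal/mol, that of a gap's move 0.2 kcal/mol; 0.4 kcal/mol or less holds for eight of ten gaps; counted over the 445 pairs whose gap is called in the gas phase: the same order in the conductor-like model of toluene in 420, the other order in none, too close to call in 25; this pair is one of those counted.

With a further pair of the class in view, the gap in the gas phase stands for the gap in the conductor-like model of toluene, give or take 0.4 kcal/mol in eight cases of ten; a barrier by itself moves by 0.9 kcal/mol in the median, at least twice as far as a gap (0.2 kcal/mol); these numbers are on the change of medium alone, not on how true the continuum model is.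

The gap of this pair moves by 0.2 kcal/mol, which lies within the 0.4 kcal/mol of eight in ten; and the order stands: the lower barrier is the formyl member's in the gas phase and in the conductor-like model of toluene.

How often such an estimate holds was counted on some computed cases of the class; for further cases it may hold less often.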